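`COC(=O)[C:1]#[N+:2][S-:5].C[C:8](C)=[CH:4]OC(F)(F)F`

A methyl ester group stands on C1 and a trifluoromethoxy group on C4 in the step `COC(=O)[C:1]#[N+:2][S-:5].C[C:8](C)=[CH:4]OC(F)(F)F>>COC(=O)[C:1]1=[N:2][S:5][C:8](C)(C)[C@H:4]1OC(F)(F)F`. As drawn, from left to right, this step is a 1,3-dipolar cycloaddition of a nitrile sulfide to an alkene. The nitrile sulfide is a chain of three reacting centres, C1, N2 and S5. C1 is triple-bonded to N2, which carries a formal positive charge, and S5, bonded to N2 alone, carries a formal negative charge. The carbonyl carbon of the ester is the one substituent on C1, and C1 bears no hydrogen. The alkene partner has a double bond between C4 and C8. C8 bears two methyl groups and no hydrogen. C4 bears one hydrogen and the oxygen of the trifluoromethoxy group, bonded directly to the alkene carbon. Two bonds form in the drawing. C1-C4 joins the ester-bearing carbon of the nitrile sulfide to the oxygen-bearing carbon of the alkene. S5-C8 joins the sulfur to the carbon with the two methyl groups. C4-C8 drops to a single bond. C1-N2, drawn triple in the nitrile sulfide, is drawn double in the product. The product is a neutral ring of five atoms, C1, N2, S5, C8 and C4, and the formal charges on N2 and S5 are gone. C4 is drawn there as a stereocentre with a defined configuration. All barriers rest on electronic energies from B3LYP-D3(BJ)/def2-SVP; the zero of every barrier is the separated molecules; a solvent model enters by single points alone, on the geometries optimised in the gas phase. For this step the calculation gives a barrier of 4.6 kcal/mol in the gas phase and of 5.6 kcal/mol in a conductor-like polarizable continuum model of acetonitrile, a shift of +1.0 kcal/mol with the change of medium. Looking at all 570 counted steps of this class, the shifts centre on a median of +2.6 kcal/mol, with eight of ten inside +1.7 kcal/mol to +4.4 kcal/mol; this step belongs to those counted and lies below that span. Should a further step of the class come up, add 2.6 kcal/mol to its barrier in the gas phase to estimate the one in the conductor-like model of acetonitrile; that estimate has a margin of 1.8 kcal/mol, the span's greatest distance from the median; the margin tells how well the one medium's barrier can stand in for the other's, nothing on the continuum model's accuracy; the margin of this class is larger than half of its median shift (1.8 kcal/mol against 2.6 kcal/mol): in eight of ten counted steps the barrier shifts the same way, by +1.7 kcal/mol at one end and +4.4 kcal/mol at the other. On the present step 4.6 kcal/mol plus 2.6 kcal/mol comes out at 7.2 kcal/mol; computed in the conductor-like model of acetonitrile, the barrier is 5.6 kcal/mol; the gap, 1.6 kcal/mol, lies inside the margin; the barrier in the gas phase, left as it is, lies 1.0 kcal/mol from the value computed in the conductor-like model of acetonitrile: nearer than the rule's estimate; the margin goes by the span's longer side, so a step past the end that lies nearer the median may still be inside it.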